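In `N#C[C:1]1=[CH:2]CC[CH:6]=[CH:8]1.[CH2:4]=[O:9]>>N#C[C:1]1=[CH:8][C@@H:6]2CC[C@H:2]1[O:9][CH2:4]2`, a cyano group sits on C1, the ring carbon next to the reacting atom C2, and the other reacting ring carbon, C6, bears only a hydrogen beside its ring neighbours. As drawn, from left to right, this step is a hetero-Diels-Alder reaction of a diene with a heterodienophile. The diene is a six-membered carbon ring that holds two adjacent methylene groups and two double bonds. Its double bonds are C1-C2 and C6-C8, linked by the single bond C8-C1, and the two methylene groups close the ring between C2 and C6. The partner is formaldehyde, with the double bond C4-O9; C4 bears two hydrogens and O9 bears nothing further. The right side shows one molecule, a bicycle. C6-C4 and C2-O9 are the two new bonds. C1-C2 drops to a single bond, C6-C8 drops to a single bond, C4-O9 drops to a single bond, and C8-C1 rises to a double bond. C2 and C6 are the bridgeheads, each with one hydrogen, and three bridges of two atoms each link them: the two methylene groups, C1 with C8, and O9 with C4. As drawn, both bridgeheads are stereocentres. O9 is an ether oxygen between C2 and C4, and C4 is a methylene group between O9 and C6. Each reaction energy is taken between the separate, relaxed molecules of the two sides; all energies are electronic energies in the gas phase; one set of geometries, optimised at B3LYP-D3(BJ)/def2-SVP, serves both levels. From B3LYP/def2-SVP to B3LYP-D3(BJ)/def2-SVP this step's reaction energy goes from -18.6 kcal/mol to -23.9 kcal/mol; the shift is -5.3 kcal/mol. Within the class, over 648 counted steps, shifts run from -8.3 kcal/mol to -5.1 kcal/mol in eight cases of ten, with a median of -6.7 kcal/mol; this step is among those counted and lies inside that span. As to a further step of the class, take 6.7 kcal/mol off the value at B3LYP/def2-SVP, and the result estimates that step's reaction energy at B3LYP-D3(BJ)/def2-SVP, allowing 1.6 kcal/mol, as far as that span reaches from the median; the margin is on the shift between the two levels alone, not on how accurate either level is. For this step the rule yields -18.6 kcal/mol less 6.7 kcal/mol, that is -25.3 kcal/mol; the value computed at B3LYP-D3(BJ)/def2-SVP is -23.9 kcal/mol; the two values lie 1.4 kcal/mol apart, inside the margin.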